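`C[C:3]1(C)[CH:9]=[CH:4][CH:5]=[C:2](c2ncco2)[S:7]1`

Two methyl groups sit on C3 and an oxazole ring sits on C2, the two carbons bonded to sulfur S7 on the left of the reaction as drawn: `C[C:3]1(C)[CH:9]=[CH:4][CH:5]=[C:2](c2ncco2)[S:7]1>>C[C:3](C)=[CH:9]/[CH:4]=[CH:5]\[C:2](c1ncco1)=[S:7]`. The step drawn here, read from left to right, is a six-electron ring opening of a 2H-thiopyran, in which the bond from sulfur to the saturated ring carbon breaks, to an open-chain thiocarbonyl compound with a cis middle double bond. The left side is one molecule, a six-membered ring built from one sulfur and five carbons, with two double bonds that alternate with single bonds along the arc from C3 to S7. The right side is also one molecule, an open chain with the two methyl groups at one end and the sulfur of the thiocarbonyl group at the other. The oxazole ring is joined to C2 through its carbon between nitrogen and oxygen. C3 and C2 carry no hydrogen, whereas C9, C4 and C5 carry one hydrogen each. One bond breaks, S7-C3, and the ring opens there; no bond forms between atoms that were apart on the left. In the drawing, S7-C2 rises to a double bond, which gives the thiocarbonyl group. C3-C9 rises to a double bond at the methyl-bearing end of the chain, and C4-C5 rises to a double bond in the middle. C9-C4 drops to a single bond, and C5-C2 drops to a single bond. The two reaction energies told here are taken between the reactant and the product, each at its lowest located minimum, as the product side's energy less the reactant side's; the level is B3LYP-D3(BJ)/def2-SVP in the gas phase, for geometries and harmonic frequencies too; the class is one in which one molecule becomes another; free energies are for ideal gases at 298.15 K, each species at 1 atm. This step's reaction energy: 12.4 kcal/mol in electronic energy, 9.4 kcal/mol in free energy; the correction is -3.0 kcal/mol. The correction splits into +0.1 kcal/mol from zero-point energy and thermal enthalpy and -3.1 kcal/mol from the entropy term. Across all classes, over 14,077 computed steps in which one molecule becomes another (none larger than 26 non-hydrogen atoms), the middle one of the corrections is 0.0 kcal/mol; four in five stay between -1.7 kcal/mol and +2.8 kcal/mol; for any such step of a class not counted here the electronic reaction energy stands as the estimate; margin 2.8 kcal/mol. In this one class 290 steps are counted: median correction -2.8 kcal/mol, four fifths of them between -3.5 kcal/mol and -2.0 kcal/mol; this step's own correction lies inside that range. With the class known, take 2.8 kcal/mol off a further step's electronic reaction energy to get the one in free energy, with a margin of 0.8 kcal/mol, as far as that range reaches from the median; both margins are on the correction between the two kinds of energy, neither on the level's own error. On this step the coarser rule adds nothing: 12.4 kcal/mol against 9.4 kcal/mol computed, 3.0 kcal/mol apart, outside the coarser rule's margin of 2.8 kcal/mol. With the class known, 12.4 kcal/mol less 2.8 kcal/mol comes to 9.6 kcal/mol, which leaves 0.2 kcal/mol to the computed 9.4 kcal/mol, inside the class's margin of 0.8 kcal/mol; here the class's rule comes nearer. On the same geometries the more reliable ωB97M-V/def2-TZVP gives this step an electronic reaction energy of +19.8 kcal/mol.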